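`C/[CH:9]=[CH:2]/[CH:8]=[CH2:3].O=C/[CH:1]=[CH:7]/Cl`

Six atoms make up the ring in which the bonds change: C9, C2, C8, C3, C1 and C7. The four carbons C9, C2, C8 and C3 belong to `[CH2:3]=[CH:8]/[CH:2]=[CH:9]/C` in the methyl member and to `C=C/C=C/COC` in the methoxymethyl member. C1 and C7 belong to `O=C/[CH:1]=[CH:7]/Cl`, the partner shared by both reactions.

What has to be known before any number can mean anything? The bonds at stake, to begin with. Two bonds form, C3-C1 and C9-C7. C1-C7 drops to a single bond, as do C3-C8 and C2-C9, while C8-C2 rises to a double bond.

Next, what exactly was changed. The two reactions differ in one group, the one on C9: methyl in one member, methoxymethyl in the other. C9 is an atom that gains a bond, the new one to C7. The chlorine on C7 and the aldehyde group on C1 stay as they were.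

That leaves open questions. Does a change on this atom touch the barrier at all? In which direction, and by how much? Does it reach the bond that C9 makes, and does it reach the other new bond, at the opposite end of the ring?

Energies need their terms stated: unless something else is named, an energy here is an electronic energy at ωB97M-V/def2-TZVP on geometries from B3LYP-D3(BJ)/def2-SVP in the gas phase, and a barrier is counted from the separated molecules. On the barrier itself, going from the methyl member to the methoxymethyl member lowers the barrier in electronic energy above the separated molecules at ωB97M-V/def2-TZVP//B3LYP-D3(BJ)/def2-SVP in the gas phase by 1.1 kcal/mol, from 17.2 kcal/mol to 16.1 kcal/mol.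

A barrier alone names no place in a structure, and the saddle points still need inspecting. How long are the two forming bonds there? C3-C1 at the transition state of the methyl member, 2.37 Å, is longer than C9-C7, 2.14 Å. With the methoxymethyl group on C9, C3-C1 at the transition state of the methoxymethyl member, 2.35 Å, is longer than C9-C7, 2.15 Å.

Lengths are one measure, and the change in bond order is another, which needs its scale: the bond orders are of Wiberg's kind, in the IAO basis, at B3LYP-D3(BJ)/def2-SVP. Set beside each other, The two members are about the same in the C3-C1 distance, the C9-C7 distance, the mean share of their change in bond order that the two forming bonds have made and the synchronicity, all at the transition state.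

Where on the path does the saddle point stand? The transition state is early in both members.

And where does the step end? For the two products, the reaction energy in electronic energy between the separate, relaxed molecules of the two sides at ωB97M-V/def2-TZVP//B3LYP-D3(BJ)/def2-SVP in the gas phase for the methyl member, -45.1 kcal/mol, is higher than that for the methoxymethyl member, -46.8 kcal/mol.

One check remains: does the order of the two barriers hang on how they are counted? The barrier in electronic energy above the separated molecules at B3LYP-D3(BJ)/def2-SVP in the gas phase for the methyl member, 10.3 kcal/mol, is higher than that for the methoxymethyl member, 8.1 kcal/mol.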